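How high is the barrier of this step, and what exactly does that number count? Let us take it slowly, and look first at what sits around the reacting atoms in the drawing: `CCc1cccc([C:6]#[N+:8][S-:2])c1.[CH:3]#[CH:1]>>CCc1cccc(-[c:6]2[n:8][s:2][cH:1][cH:3]2)c1`.

C6 carries a benzene ring that bears an ethyl group, and N8 joins C6 to S2. N8 has a formal positive charge and S2 a formal negative one. On the other partner, C3 and C1 each carry one hydrogen, with a triple bond between them. Two bonds form, C6-C3 and S2-C1. The product `CCc1cccc(-c2ccsn2)c1` holds a five-membered ring with sulfur and nitrogen as neighbours.

As drawn, from left to right, this step is a 1,3-dipolar cycloaddition of a nitrile sulfide to an alkyne.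

What could one say before any calculation? The forecaster reasoned that this nitrile sulfide was a high-energy dipole, weakly bound and poorly stabilized. It reasoned that bending the dipole toward the transition state should cost little, even with an unactivated alkyne. The aryl ring on C6 should have a small effect on the barrier. The forecaster reasoned that two pi bonds would be traded for two strong sigma bonds. With the unstable dipole gone, the step should release a great deal of energy.

Now we can turn to the calculation. Energies are given in electronic energy at ωB97M-V/def2-TZVP//B3LYP-D3(BJ)/def2-SVP in the gas phase, unless something else is named, and a barrier is counted from the separated molecules. For this step the calculation arrives at a 10.3 kcal/mol barrier in electronic energy above the separated molecules at ωB97M-V/def2-TZVP//B3LYP-D3(BJ)/def2-SVP in the gas phase. The blind forecast of 11.0 kcal/mol for the barrier in electronic energy above the separated molecules at ωB97M-V/def2-TZVP//B3LYP-D3(BJ)/def2-SVP in the gas phase lies 0.7 kcal/mol over the calculated value and counts as a hit.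

Here is the part that often confuses students. The saddle point stays put while the zero can move. From a second zero the same saddle point carries a 15.5 kcal/mol barrier in electronic energy above the complex of the two partners at ωB97M-V/def2-TZVP//B3LYP-D3(BJ)/def2-SVP in the gas phase.

The two zeros can be compared at the level of the geometries as well, and that comparison comes with a caution. Counted from the complex of the two partners the barrier in electronic energy at B3LYP-D3(BJ)/def2-SVP in the gas phase is 6.5 kcal/mol higher than counted from the separated molecules. Keep basis-set superposition in mind: with a double-zeta basis, partners that sit close use each other's basis functions, so the complex and the saddle point both come out a few kcal/mol too low relative to the separated molecules.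

Next, hold the structures fixed and change the method used for the energy, going back to the first zero. The barrier in electronic energy above the separated molecules in the gas phase, always with the saddle point and the minima on both sides as optimised at B3LYP-D3(BJ)/def2-SVP, comes to 6.5 kcal/mol at B3LYP-D3(BJ)/def2-SVP, 5.8 kcal/mol at PBE0-D3(BJ)/def2-SVP, 7.2 kcal/mol at PBE0-D3(BJ)/def2-TZVP and 10.3 kcal/mol at ωB97M-V/def2-TZVP. Taken one at a time, set against B3LYP-D3(BJ)/def2-SVP, PBE0-D3(BJ)/def2-SVP//B3LYP-D3(BJ)/def2-SVP moves the barrier, counted from the separated molecules, by 0.8 kcal/mol, which counts as about the same, both in electronic energy in the gas phase. In the same way, set against B3LYP-D3(BJ)/def2-SVP, PBE0-D3(BJ)/def2-TZVP//B3LYP-D3(BJ)/def2-SVP moves the barrier, counted from the separated molecules, by 0.7 kcal/mol, which counts as about the same, both in electronic energy in the gas phase.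

Last comes the surrounding medium, with four continuum descriptions of it to go through. Going from the gas phase to a conductor-like polarizable continuum model of acetonitrile at B3LYP-D3(BJ)/def2-SVP, in electronic energy, raises the barrier, counted from the separated molecules, by 2.5 kcal/mol. Likewise, going from the gas phase to the SMD (solvation model based on density) continuum model of acetonitrile at B3LYP-D3(BJ)/def2-SVP, in electronic energy, raises the barrier, counted from the separated molecules, by 2.3 kcal/mol. Going from the gas phase to a conductor-like polarizable continuum model of toluene at B3LYP-D3(BJ)/def2-SVP, in electronic energy, raises the barrier, counted from the separated molecules, by 1.3 kcal/mol, and going from the gas phase to the SMD (solvation model based on density) continuum model of toluene at B3LYP-D3(BJ)/def2-SVP, in electronic energy, raises the barrier, counted from the separated molecules, by 1.6 kcal/mol.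

That leaves the question of where the step leads. The path has a reaction energy in electronic energy between the minima at the two ends of the path at ωB97M-V/def2-TZVP//B3LYP-D3(BJ)/def2-SVP in the gas phase that comes to -82.5 kcal/mol. It also has a reaction energy in electronic energy between the minima at the two ends of the path at B3LYP-D3(BJ)/def2-SVP in the gas phase that comes to -75.5 kcal/mol. The step shows a reaction energy in electronic energy between the separate, relaxed molecules of the two sides at ωB97M-V/def2-TZVP//B3LYP-D3(BJ)/def2-SVP in the gas phase that comes to -87.8 kcal/mol. The blind forecast of -72.0 kcal/mol for the reaction energy in electronic energy between the separate, relaxed molecules of the two sides at ωB97M-V/def2-TZVP//B3LYP-D3(BJ)/def2-SVP in the gas phase lies 15.8 kcal/mol over the calculated value.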